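Before any number is trusted, what do the drawn structures say? The reactant `[H]/[N:3]=[C:8](\C)[C:1](=[CH2:7])/[CH:9]=[CH:2]\N=C` is an open chain. N3 carries one hydrogen and is doubly bonded to C8, which also bears a methyl group. C8 is joined to C1, and C1 holds the terminal methylene C7. C1 is also joined to C9, C9 is doubly bonded to C2, and C2 carries a nitrogen that ends in a methylene imine group.

In the product `C=N[C@@H:2]1[NH+:3]=[C:8](C)[C:1](=[CH2:7])[CH-:9]1` the bond C2-N3 forms, so a ring closes. As drawn, that ring has five members: C2, N3, C8, C1 and C9. The bond C2-C9 drops to a single bond. The drawing puts a formal positive charge on N3, which keeps its hydrogen, and a formal negative charge on C9. C2 becomes a stereocentre that still bears the imine nitrogen. No bond breaks as drawn.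

A neutral chain has thus turned into a ring drawn with two separated formal charges. How high is the barrier to such a closure? And how much of the answer belongs to the molecule, how much to the level at which the energy is taken? The saddle point and the minima on both sides of it were optimised at B3LYP-D3(BJ)/def2-SVP; every other level is a single point on those geometries. Before an energy is quoted, its convention has to be fixed: unless something else is named, an energy here is an electronic energy at B3LYP-D3(BJ)/def2-SVP in the gas phase, and a barrier is counted from the minimum at the reactant end of the path.

The sceptic's next question is what a change of level does to the barrier, asked of each level in turn. What happens at the level that keeps the same basis set? Here going from B3LYP-D3(BJ)/def2-SVP to B3LYP/def2-SVP//B3LYP-D3(BJ)/def2-SVP, in electronic energy in the gas phase, moves the barrier, counted from the minimum at the reactant end of the path, by 0.2 kcal/mol, which counts as about the same. What of the second level? For this one, going from B3LYP-D3(BJ)/def2-SVP to M06-2X/def2-TZVP//B3LYP-D3(BJ)/def2-SVP, in electronic energy in the gas phase, raises the barrier, counted from the minimum at the reactant end of the path, by 2.0 kcal/mol. And the third? In that case going from B3LYP-D3(BJ)/def2-SVP to ωB97M-V/def2-TZVP//B3LYP-D3(BJ)/def2-SVP, in electronic energy in the gas phase, raises the barrier, counted from the minimum at the reactant end of the path, by 1.1 kcal/mol.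

With the shifts known, what are the barriers themselves, in the same order of levels? For this ring closure, on the geometries optimised at B3LYP-D3(BJ)/def2-SVP, the saddle point's and those of the minima on both sides, the barrier in electronic energy above the minimum at the reactant end of the path in the gas phase comes to 40.2 kcal/mol at B3LYP-D3(BJ)/def2-SVP, 40.0 kcal/mol at B3LYP/def2-SVP, 42.3 kcal/mol at M06-2X/def2-TZVP and 41.3 kcal/mol at ωB97M-V/def2-TZVP.

One question is left: where does the ring with its formal charges lie against the open chain? The geometry's own level yields a reaction energy in electronic energy between the minima at the two ends of the path at B3LYP-D3(BJ)/def2-SVP in the gas phase that comes to 28.2 kcal/mol. The next single point has a reaction energy in electronic energy between the minima at the two ends of the path at B3LYP/def2-SVP//B3LYP-D3(BJ)/def2-SVP in the gas phase that comes to 27.9 kcal/mol. Then comes a reaction energy in electronic energy between the minima at the two ends of the path at M06-2X/def2-TZVP//B3LYP-D3(BJ)/def2-SVP in the gas phase that comes to 29.3 kcal/mol. The series closes with a reaction energy in electronic energy between the minima at the two ends of the path at ωB97M-V/def2-TZVP//B3LYP-D3(BJ)/def2-SVP in the gas phase that comes to 28.4 kcal/mol.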